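Problem as set. Take the one-step hydrogen shift `Nc1cnc[n:7][cH:8]1>>Nc1cnc[nH+:7][c-:8]1`, in which a ring hydrogen changes its partner atom inside a single molecule. How high is the barrier, and what is the reaction energy? The convention for the answer: barriers are counted from the reactant as the data set optimised it; unless something else is named they are given in enthalpy, in the gas phase, at B97-D3/def2-mSVP. The energies at B97-D3/def2-mSVP are those of the data set of Grambow, Pattanaik and Green; the set checked that the motion of the imaginary mode fits the bonds that change and reports no path followed down from the saddle point; bond orders, charges and any energy named at B3LYP-D3(BJ)/def2-SVP are ours, on the data set's geometries.

Solution, notes to self. Read the structures before anything else. The reactant `Nc1cnc[n:7][cH:8]1` is a six-membered ring with two ring nitrogens and an amino group on a ring carbon. H8 is bonded to C8, and C8 is bonded directly to N7. In the product `Nc1[c-:8][nH+:7]cnc1` the same hydrogen is drawn on N7, which now carries a formal positive charge, and C8 carries a formal negative charge. Two bonds change. C8-H8 breaks. N7-H8 forms. The reacting atoms H8, C8 and N7 make a ring of three atoms at the saddle point, and the product side is one molecule.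

What would one guess from the drawing alone? The forecaster reasoned that a strong bond from carbon to hydrogen is traded for a bond from nitrogen to hydrogen while charge separation is created. It thought the electron pair left on C8 could find no relief in the ring. The forecaster judged that the amino group would help N7 accept the hydrogen only slightly, and that it would do nothing for C8. It expected the other ring nitrogen to steady the carbon centre a little. The forecaster pictured H8 bridging two atoms that are already bonded to each other, so it expected bent bonding angles and a very costly shift. Both partial bonds to H8 should then be stretched beyond normal lengths, and the forecaster guessed the forming one to be slightly the shorter of the two.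

Now the energies. For the climb the calculation gives a barrier of 81.4 kcal/mol in enthalpy at B97-D3/def2-mSVP in the gas phase (above the reactant as the data set optimised it). On the height of the climb: the blind forecast of 70.0 kcal/mol for the barrier in enthalpy at B97-D3/def2-mSVP in the gas phase (above the reactant as the data set optimised it) came out 11.4 kcal/mol too low. Between the two sides the calculation gives a reaction energy of 39.7 kcal/mol in enthalpy at B97-D3/def2-mSVP in the gas phase (between the two sides as the data set optimised them). For the way back it gives a reverse barrier of 41.7 kcal/mol in enthalpy at B97-D3/def2-mSVP in the gas phase (above the product as the data set optimised it).

Next question: where does H8 sit at the saddle point? As reference lengths the calculation gives C8-H8 measuring 1.10 Å in the reactant as the data set optimised it and N7-H8 measuring 1.02 Å in the product as the data set optimised it. The saddle point itself shows N7-H8 at 1.20 Å and C8-H8 at 1.36 Å at the transition state. For the forming bond, the forecast of 1.32 Å for N7-H8 came out 0.12 Å too long, which counts as a hit. For the breaking bond, the forecast of 1.37 Å for C8-H8 came out 0.01 Å too long, which counts as a hit.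

How far has the bonding changed? A definition is needed here: by bond order is meant the Wiberg bond order in the IAO basis, by charge the IAO charge, at B3LYP-D3(BJ)/def2-SVP on the data set's geometries. The calculation gives a bond order of 0.46 for N7-H8 at the transition state and a bond order of 0.39 for C8-H8. On the shares: N7-H8 has made 51% of its change in bond order, and C8-H8 has made 59% of its change in bond order. On the position of the saddle point: the transition state is central.

Last question: where does the charge go? In the reactant picture the calculation gives C8 with a charge of -0.03 e in the reactant as the data set optimised it, H8 with a charge of 0.13 e and N7 with a charge of -0.28 e. The saddle point picture has C8 with a charge of -0.25 e at the transition state, H8 with a charge of 0.35 e and N7 with a charge of -0.29 e.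

In short: a barrier of 81.4 kcal/mol in enthalpy at B97-D3/def2-mSVP in the gas phase (above the reactant as the data set optimised it); a reaction energy of 39.7 kcal/mol in enthalpy at B97-D3/def2-mSVP in the gas phase (between the two sides as the data set optimised them).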